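`C[N+:6]([CH-:9][C:3](C(F)(F)F)=[CH2:8])=[CH2:1]>>C[N:6]1[CH:9]=[C:3](C(F)(F)F)[CH2:8][CH2:1]1`

`C[N+:6]([CH-:9][C:3](C1CCC1)=[CH2:8])=[CH2:1]>>C[N:6]1[CH:9]=[C:3](C2CCC2)[CH2:8][CH2:1]1`

Read from left to right, both reactions drawn here are of one class: each is a 1,5-electrocyclisation of a C-vinyl azomethine ylide.

The single change between the two structures is the group on C3: a trifluoromethyl group in the trifluoromethyl member, a cyclobutyl ring in the cyclobutyl member. The rest of the two drawings is shared. Each starting molecule is an open chain running C1, N6, C9, C3, C8. N6 carries a methyl group and the formal positive charge, and it is double-bonded to the methylene end C1. C9 bears one hydrogen and the formal negative charge. C3 is double-bonded to the other methylene end, C8. In both reactions the two methylene ends join: C1-C8 forms, and no bond breaks as drawn. N6-C1 drops to a single bond, C3-C8 drops to a single bond, and C9-C3 rises to a double bond. The formal charges are gone from the drawn products. The varied group stands next to C8, one end of the new bond, and its own carbon neighbour C3 takes part in both C9-C3 and C3-C8. Each product is a five-membered ring with one nitrogen, a methyl group on that nitrogen, and one ring double bond, and the varied group sits on a carbon of that double bond.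

All barriers here come from one level, B3LYP-D3(BJ)/def2-SVP, in the gas phase; gaps of 1.0 kcal/mol or less are left uncalled; both kinds of energy are asked on one set of geometries, optimised at B3LYP-D3(BJ)/def2-SVP, with the harmonic frequencies from there; the two barriers have one kind of zero: the reactant at its lowest located minimum; 298.15 K and 1 atm, ideal gas, are the conditions of the free energies.

The trifluoromethyl member's barrier stands at 9.8 kcal/mol and the cyclobutyl member's at 10.3 kcal/mol in electronic energy: 0.5 kcal/mol apart, and so too close to call.

In free energy the calculation gives 9.5 kcal/mol for the trifluoromethyl member and 10.6 kcal/mol for the cyclobutyl member, a gap of 1.1 kcal/mol with the trifluoromethyl member as the lower.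

From electronic energy to free energy the trifluoromethyl member's barrier moves by -0.3 kcal/mol and the cyclobutyl member's by +0.3 kcal/mol; with its sign, as the cyclobutyl member's barrier less the trifluoromethyl member's, the gap reads +0.5 kcal/mol and then +1.1 kcal/mol: a move of 0.6 kcal/mol.

For the 123 pairs counted in this class, which 79 reactions make up, the median size of a barrier's move is 0.3 kcal/mol, that of a gap's move 0.3 kcal/mol; 0.6 kcal/mol or less holds for eight of ten gaps; of the 61 pairs whose gap is called in electronic energy, the order is kept in free energy by 58, turned round by none and too close to call for 3; this pair is among those counted.

As for a further pair of this class, the gap in electronic energy stands for the gap in free energy, give or take 0.6 kcal/mol in eight cases of ten; a single barrier moves no further here than a gap: 0.3 kcal/mol in the median against 0.3 kcal/mol; what is counted is how the change of the kind of energy carries through a pair, not the error of the harmonic treatment.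

Here the gap moves by 0.6 kcal/mol and so lies within the 0.6 kcal/mol that eight of ten keep; and an order that cannot be called in electronic energy is called in free energy: the lower barrier is the trifluoromethyl member's.

How often such an estimate holds was counted on some computed cases of the class; for further cases it may hold less often.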